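Student: How does the ring close when `CC(=O)[C:3]#[N+:5][O-:4]` meets `C/[CH:2]=[CH:9]/C#N`, and where along the way does the energy peak?

Start with the bonds, named by their labels. C3-C9 forms and O4-C2 forms; these are the two new bonds. Written out with labels, the reaction is `CC(=O)[C:3]#[N+:5][O-:4].C/[CH:2]=[CH:9]/C#N>>CC(=O)[C:3]1=[N:5][O:4][C@@H:2](C)[C@@H:9]1C#N`. In `CC(=O)[C:3]#[N+:5][O-:4]` the carbon C3 carries the acetyl group and is joined to N5 by a triple bond, and N5 holds the oxygen O4, with a formal positive charge on N5 and a formal negative charge on O4. In `C/[CH:2]=[CH:9]/C#N` the carbon C2 carries a methyl group and C9 carries the cyano group, and the two are joined by a double bond. In the product `CC(=O)[C:3]1=[N:5][O:4][C@@H:2](C)[C@@H:9]1C#N` the formal charges are gone. C3-N5 drops to a double bond. C9-C2 drops to a single bond. The atoms C3, N5, O4, C2 and C9 make up a ring of five atoms, and the reacting atoms form a ring of that same size at the transition state.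

That leaves things the drawing does not tell us. How high is the barrier? Where on the path does the transition state lie? How many stages does the bond change take? And where do the two new bonds stand at a given point of the path?

Two conventions are needed to read what comes next. On energies: unless something else is named, an energy here is an electronic energy at B3LYP-D3(BJ)/def2-SVP in the gas phase, and a barrier is counted from the complex of the two partners. On bonds: bond orders are Wiberg bond orders in the IAO basis.

Now walk the path from the reactant end. Look at the two gaps, from C3 to C9 and from O4 to C2, on the way up: at 25% of the stretch of the path in which the bonds change the electronic energy at B3LYP-D3(BJ)/def2-SVP in the gas phase is 14.6 kcal/mol above the complex of the two partners, with C3-C9 at 2.39 Å (bond order 0.15), O4-C2 at 2.34 Å (0.15).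

Next, look for the top. In the calculation, the transition state comes at 39% of the stretch of the path in which the bonds change, and judged by how far the bond changes have come, the transition state is early. The climb to that point comes out as a 16.5 kcal/mol barrier in electronic energy above the complex of the two partners at B3LYP-D3(BJ)/def2-SVP in the gas phase. A single-point energy on the same geometry gives an 18.9 kcal/mol barrier in electronic energy above the complex of the two partners at ωB97M-V/def2-TZVP//B3LYP-D3(BJ)/def2-SVP in the gas phase.

What about the course of the bond change as a whole? Here along the path the bonds change in one stage. Each new bond also has its own midpoint. For the carbon-carbon bond, C3-C9 reaches half of its change at 52% of the stretch of the path in which the bonds change. For the oxygen-carbon bond, O4-C2 reaches half of its change at 56% of that stretch.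

Finally go to the product end and look at the same two contacts, now sides of the ring, and at the energy there: at 100% of the stretch of the path in which the bonds change the electronic energy at B3LYP-D3(BJ)/def2-SVP in the gas phase is 21.5 kcal/mol below the complex of the two partners, with C3-C9 at 1.61 Å (bond order 0.92), O4-C2 at 1.57 Å (0.84).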